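What the forecaster could see is what we have on the board: the structures, the bonds that change, the level and the medium. What it could not see is any number from the calculation. So let us write the reaction up as it saw it: `C=[C:4](C)[O:6]/[C:8](C)=[N:9]/O>>C=[C:4](C)[N:9](O)[C:8](C)=[O:6]`.

Read the left side first. C4 carries a methylene end and a methyl group and is joined to O6. O6 is joined to C8, which carries a methyl group and a double bond to N9, and N9 bears a hydroxyl group. On the right side, C4 sits on N9, N9 keeps its hydroxyl group, and C8 has a double bond to O6. So C4 has moved from oxygen to nitrogen: C4-N9 forms, C4-O6 breaks, C8-O6 rises to a double bond, and C8-N9 drops to a single bond.

The forecaster pictured a four-membered ring with C4 held between O6 and N9. It reasoned that a four-centre shift of this kind would be costly. It expected poor orbital overlap in that ring to outweigh any help from the neighbouring carbon-carbon double bond. The forecaster judged that this cost would fix the height of the barrier. It reasoned that the conversion would release energy, since an amide carbonyl should be the more stable arrangement. That release should pull the transition state somewhat toward the reactant side. Yet the forecaster argued that a tight ring would need both partial bonds substantially formed and broken at once. It concluded that the transition state would be central. It also expected both distances to be stretched to similar extents, with C4-N9 a little longer than C4-O6.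

Now we turn to the calculation, and we fix the convention first: what follows is electronic energy at M06-2X/def2-TZVP on geometries from B3LYP-D3(BJ)/def2-SVP in the gas phase wherever nothing else is named, with each barrier counted from the minimum at the reactant end of the path. As for the course of the reaction, the path runs in one stage. The saddle point carries a single imaginary frequency of 608i cm-1. Across the whole step we have a reaction energy of -10.0 kcal/mol in electronic energy between the minima at the two ends of the path at M06-2X/def2-TZVP//B3LYP-D3(BJ)/def2-SVP in the gas phase. The climb comes out as a barrier of 51.7 kcal/mol in electronic energy above the minimum at the reactant end of the path at M06-2X/def2-TZVP//B3LYP-D3(BJ)/def2-SVP in the gas phase. The blind forecast of 39.0 kcal/mol for the barrier in electronic energy above the minimum at the reactant end of the path at M06-2X/def2-TZVP//B3LYP-D3(BJ)/def2-SVP in the gas phase was 12.7 kcal/mol too low.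

Next, the distances at C4. On the oxygen side we have C4-O6 at 1.39 Å at the reactant end of the path and then C4-O6 at 1.86 Å at the transition state. For this bond, the forecast of 1.88 Å for C4-O6 was 0.02 Å too long, which counts as a hit. On the nitrogen side we write down C4-N9 at 1.42 Å at the product end of the path and then go back to C4-N9 at 1.92 Å at the transition state. The forecast of 1.98 Å for C4-N9 was 0.06 Å too long, which counts as a hit.

How far has each bond come? We need a scale for that: the bond orders are of Wiberg's kind, in the IAO basis and the charges are IAO charges, at B3LYP-D3(BJ)/def2-SVP. The two bonds at C4 show a C4-N9 bond order of 0.45 at the transition state and a C4-O6 bond order of 0.46. The two bonds at C8 show a C8-O6 bond order of 1.34 and a C8-N9 bond order of 1.50. Now the charges, atom by atom. Oxygen has -0.31 e on O6 at the reactant end of the path and then -0.42 e on O6 at the transition state. Nitrogen has -0.20 e on N9 at the reactant end of the path and then -0.14 e on N9 at the transition state. The migrating carbon has 0.22 e on C4 at the reactant end of the path and then 0.23 e on C4 at the transition state. Back on our scale for the bonds, C4-N9 has made 42% of its change in bond order, and C4-O6 has made 52% of its change in bond order. On average the two forming and breaking bonds stand at 47% of their change in bond order. On the look of the saddle point, the blind forecast that the transition state would be central holds: the saddle point is central.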